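`O=[N+]([O-])[C:4](=[CH2:8])[CH2:1][O:6][C:9](C(F)(F)F)=[NH:3]`

Let us start with what sits on the reacting atoms. The nitro group stands on C4, the middle carbon of the three-carbon unit C1, C4, C8, and the trifluoromethyl group stands on C9, which carries both O6 and N3. We write the step on the board as `O=[N+]([O-])[C:4](=[CH2:8])[CH2:1][O:6][C:9](C(F)(F)F)=[NH:3]>>O=[N+]([O-])[C:4]([CH2:8][NH:3][C:9](C(F)(F)F)=[O:6])=[CH2:1]`. The step drawn here, read from left to right, is a [3,3]-sigmatropic rearrangement of an allylic imidate to an amide (the Overman type). We read off the drawing that N3-C8 forms and O6-C1 breaks. C9-O6 rises to a double bond and N3-C9 drops to a single bond. On the carbon side, C1-C4 rises to a double bond and C4-C8 drops to a single bond. At the saddle point the reacting atoms form a ring of six atoms, in a chair.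

Before any numbers, what would one expect from these structures? One would expect a clear release of energy, since a carbon-oxygen double bond and a carbon-nitrogen single bond should replace a carbon-oxygen single bond and a carbon-nitrogen double bond. The forecaster reasoned that the amide with its strong carbonyl should be far more stable than the imidate. It thought the trifluoromethyl group should leave that carbonyl a little less stabilized. The forecaster judged the breaking carbon-oxygen bond to be strong. It expected the nitro group on C4 to lower the barrier a little.

Now we turn to the calculation. Here the level is ωB97M-V/def2-TZVP//B3LYP-D3(BJ)/def2-SVP in the gas phase, energies are told in electronic energy and a barrier is measured from the reactant at its lowest located minimum, save where something else is named. How high is the saddle point? The calculation finds a barrier of 25.6 kcal/mol at ωB97M-V/def2-TZVP//B3LYP-D3(BJ)/def2-SVP in the gas phase, in electronic energy, above the reactant at its lowest located minimum. The blind forecast of 27.0 kcal/mol for the barrier in electronic energy above the reactant at its lowest located minimum at ωB97M-V/def2-TZVP//B3LYP-D3(BJ)/def2-SVP in the gas phase was 1.4 kcal/mol too high, which counts as a hit.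

From where do we count that climb? A second start for the count brings us to a barrier of 25.4 kcal/mol at ωB97M-V/def2-TZVP//B3LYP-D3(BJ)/def2-SVP in the gas phase, in electronic energy, above the minimum at the reactant end of the path.

Now we hold the structures fixed and change only the method. With the saddle point and the minima on both sides kept as optimised at B3LYP-D3(BJ)/def2-SVP, the barrier in electronic energy above the reactant at its lowest located minimum in the gas phase comes to 22.1 kcal/mol at B3LYP-D3(BJ)/def2-SVP, 26.0 kcal/mol at M06-2X/6-311+G(d,p), 26.8 kcal/mol at M06-2X/def2-TZVP, 22.0 kcal/mol at PBE0-D3(BJ)/def2-TZVP and 25.6 kcal/mol at ωB97M-V/def2-TZVP. Each of these can be set against the level of the geometry itself. Take one shift: in electronic energy in the gas phase, the change from B3LYP-D3(BJ)/def2-SVP to M06-2X/6-311+G(d,p)//B3LYP-D3(BJ)/def2-SVP raises the barrier, counted from the reactant at its lowest located minimum, by 3.9 kcal/mol. The next comparison runs the same way: in electronic energy in the gas phase, the change from B3LYP-D3(BJ)/def2-SVP to M06-2X/def2-TZVP//B3LYP-D3(BJ)/def2-SVP raises the barrier, counted from the reactant at its lowest located minimum, by 4.7 kcal/mol. For the third pairing, in electronic energy in the gas phase, the change from B3LYP-D3(BJ)/def2-SVP to PBE0-D3(BJ)/def2-TZVP//B3LYP-D3(BJ)/def2-SVP moves the barrier, counted from the reactant at its lowest located minimum, by 0.1 kcal/mol: the two values count as about the same.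

Last come the solvents. The barrier, counted from the reactant at its lowest located minimum, falls by 5.1 kcal/mol on the way from the gas phase into a conductor-like polarizable continuum model of acetonitrile, at B3LYP-D3(BJ)/def2-SVP, in electronic energy, and the barrier, counted from the reactant at its lowest located minimum, falls by 5.6 kcal/mol on the way from the gas phase into the SMD (solvation model based on density) continuum model of acetonitrile, at B3LYP-D3(BJ)/def2-SVP, in electronic energy. The other solvent gives a second pair: the barrier, counted from the reactant at its lowest located minimum, falls by 2.6 kcal/mol on the way from the gas phase into a conductor-like polarizable continuum model of toluene, at B3LYP-D3(BJ)/def2-SVP, in electronic energy, and the barrier, counted from the reactant at its lowest located minimum, falls by 3.0 kcal/mol on the way from the gas phase into the SMD (solvation model based on density) continuum model of toluene, at B3LYP-D3(BJ)/def2-SVP, in electronic energy.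

Where does the step lead? The calculation reports a reaction energy of -19.3 kcal/mol at ωB97M-V/def2-TZVP//B3LYP-D3(BJ)/def2-SVP in the gas phase, in electronic energy, between the minima at the two ends of the path. Beside it stands a reaction energy of -21.6 kcal/mol at B3LYP-D3(BJ)/def2-SVP in the gas phase, in electronic energy, between the minima at the two ends of the path. We also note a reaction energy of -19.0 kcal/mol at ωB97M-V/def2-TZVP//B3LYP-D3(BJ)/def2-SVP in the gas phase, in electronic energy, between the reactant and the product, each at its lowest located minimum. The blind forecast of -17.0 kcal/mol for the reaction energy in electronic energy between the reactant and the product, each at its lowest located minimum at ωB97M-V/def2-TZVP//B3LYP-D3(BJ)/def2-SVP in the gas phase was 2.0 kcal/mol too high, which counts as a hit.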